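In `ClC(Cl)(Cl)[C:7]([O:1][C@@H:6](Cc1ccccc1)[CH:5]=[CH2:2])=[NH:9]>>ClC(Cl)(Cl)[C:7](=[O:1])[NH:9][CH2:2]/[CH:5]=[CH:6]/Cc1ccccc1`, a trichloromethyl group stands on C7 and a benzyl group on C6, and both of these carbons are reacting atoms. The step drawn here, read from left to right, is a [3,3]-sigmatropic rearrangement of an allylic imidate to an amide (the Overman type).

The reactant `[CH2:2]=[CH:5][C@H:6](Cc1ccccc1)[O:1][C:7](=[NH:9])C(Cl)(Cl)Cl` is an imidate. C7 carries a double bond to N9, which bears one hydrogen, and a single bond to O1. O1 links C7 to C6, and C6 bears one hydrogen beside the benzyl group and C5, which makes it a stereocentre as drawn. C5 bears one hydrogen and a double bond to C2, the terminal methylene carbon. N9 and C2 are the two ends of a chain of six atoms that runs through C7, O1, C6 and C5.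

Between these ends, N9-C2 forms and O1-C6 breaks. C7-O1 rises to a double bond, and N9-C7 drops to a single bond. At the other end of the chain, C6-C5 rises to a double bond, and C5-C2 drops to a single bond. At the saddle point the six reacting atoms form a ring, chair in shape.

The product `[O:1]=[C:7]([NH:9][CH2:2]/[CH:5]=[CH:6]/Cc1ccccc1)C(Cl)(Cl)Cl` is an amide with a new bond from its nitrogen N9 to the methylene carbon C2. Its new double bond, between C5 and C6, is drawn trans, and C6 is no longer a stereocentre.

Both barriers are electronic energies in the gas phase, counted from the reactant at its lowest located minimum, on geometries from B3LYP-D3(BJ)/def2-SVP. 28.4 kcal/mol at B3LYP-D3(BJ)/def2-SVP, 27.6 kcal/mol at B3LYP-D3(BJ)/def2-TZVP: this step's barrier moves by -0.8 kcal/mol between the two. Of its class 211 steps are computed alike: for them that move has a median of -1.4 kcal/mol, and eight of ten lie between -2.4 kcal/mol and 0.0 kcal/mol: this step lies inside that span. What carries over to a next step computed alike is the barrier at B3LYP-D3(BJ)/def2-SVP plus the class's median, with an allowance of 1.4 kcal/mol, as an estimate of the barrier at B3LYP-D3(BJ)/def2-TZVP: it held in eight of ten or more of these steps. Taken as it is, this step's barrier at B3LYP-D3(BJ)/def2-SVP misses the one at B3LYP-D3(BJ)/def2-TZVP by 0.8 kcal/mol; the class's median added gives a sum of 27.0 kcal/mol, 0.6 kcal/mol away: within the allowance. The 211 steps counted include this step.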